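`C=[CH:7]C.O=[CH:9][NH:5]O`

A methyl group and a methylene end sit on C7, and a carbonyl oxygen sits on C9, in the two molecules of this step: `C=[CH:7]C.O=[CH:9][NH:5]O>>C=[C:7](C)[CH:9]=O.O[NH2:5]`. A class here gathers steps in which the same bonds change; in this step a carbon-carbon bond forms, a hydrogen-nitrogen bond forms, a carbon-hydrogen bond breaks and a carbon-nitrogen bond breaks; its fellow members are steps that start from two molecules, from a public data set, recomputed here. In the steps of one class the same bonds change and the same ones share an atom; the members have at most 10 non-hydrogen atoms.

What is the first molecule? `C=[CH:7]C` is propene. C7 is its middle carbon, one of the two carbons of the double bond, and it carries the hydrogen H7, the one hydrogen on that carbon.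

What is the second molecule? `O=[CH:9][NH:5]O` is a formamide with a hydroxyl group on its nitrogen. C9 is the carbonyl carbon; it carries one hydrogen and is joined by a single bond to N5. Besides C9, N5 bears one hydrogen and the hydroxyl group.

Which bonds change, and between which atoms? Two bonds break, C7-H7 and N5-C9, and two bonds form, C7-C9 and H7-N5. At the saddle point the reacting atoms C7, H7, N5 and C9 form a ring of four atoms.

What is new in the products? In `C=[C:7](C)[CH:9]=O` the new bond is C7-C9: C7 now bears a formyl group where H7 stood. In `[NH2:5]O`, hydroxylamine, the new bond is H7-N5: N5 now bears two hydrogens beside its hydroxyl group.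

Gas phase, electronic energies, barriers from the separated molecules; the geometries come from B3LYP-D3(BJ)/def2-SVP.

The barrier of this step: 62.5 kcal/mol at B3LYP-D3(BJ)/def2-SVP; 67.6 kcal/mol at ωB97M-V/def2-TZVP; the move, +5.1 kcal/mol. Over 130 steps of the class, computed alike, that change has a median of +4.6 kcal/mol; its middle eight tenths run from +3.1 kcal/mol to +6.4 kcal/mol: this step lies inside that span. For a next step of this class computed alike, add the class's median to its barrier at B3LYP-D3(BJ)/def2-SVP and allow 1.8 kcal/mol either way for the barrier at ωB97M-V/def2-TZVP: it held in eight of ten or more of these steps. Left as it stands, this step's 62.5 kcal/mol at B3LYP-D3(BJ)/def2-SVP lies 5.1 kcal/mol from its barrier at ωB97M-V/def2-TZVP; adding the median gives 67.1 kcal/mol and leaves 0.5 kcal/mol: within the allowance. The 130 steps counted include this step.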